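Look at the drawing before you think about energies: `C[N:4]1[CH:1]=[C:3]([N+](=O)[O-])[C:6](=[O:8])[C:7]1=[O:10]>>C/[N:4]=[CH:1]/[C:3]([N+](=O)[O-])=[C:6]=[O:8].[C-:7]#[O+:10]`. In the five-membered ring, N4 carries the methyl group and is bonded to C1 and C7. C1 bears one hydrogen, C3 bears the nitro group and is double-bonded to C1, and C6 and C7 are adjacent carbonyl carbons, with O8 on C6 and O10 on C7. What has to go? N4-C7 breaks and C7-C6 breaks, so C7 leaves the ring with O10. As drawn, from left to right, this step is a loss of carbon monoxide from a pyrrole-2,3-dione to an imidoylketene. In the same step N4-C1 rises to a double bond, C6-C3 rises to a double bond, C7-O10 rises to a triple bond and C3-C1 drops to a single bond.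

How high should the barrier be? The forecaster reasoned that C7 sits between an amide-type nitrogen and another carbonyl, and it thought this flanking leaves the ring bonds of C7 weak. The forecaster argued that two sigma bonds break and only pi bonds form, and it built its estimate of the barrier on that.

The forecaster expected the products to lie above the reactant, since two strong sigma bonds go for one imine pi bond and one ketene cumulene. It thought a very stable carbon monoxide would offset some of that cost.

Now turn to the calculation. The level is ωB97M-V/def2-TZVP//B3LYP-D3(BJ)/def2-SVP in the gas phase, the energies are given in electronic energy and a barrier is counted from the reactant at its lowest located minimum, unless something else is named. For this saddle point it gives a barrier of 37.0 kcal/mol in electronic energy above the reactant at its lowest located minimum at ωB97M-V/def2-TZVP//B3LYP-D3(BJ)/def2-SVP in the gas phase. The blind forecast of 34.0 kcal/mol for the barrier in electronic energy above the reactant at its lowest located minimum at ωB97M-V/def2-TZVP//B3LYP-D3(BJ)/def2-SVP in the gas phase lies 3.0 kcal/mol under the calculated value.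

Is that the only number you could quote? Keep the saddle point and change the kind of energy. Next comes a barrier of 33.7 kcal/mol in electronic energy with zero-point energy above the reactant at its lowest located minimum at ωB97M-V/def2-TZVP//B3LYP-D3(BJ)/def2-SVP in the gas phase. Then you have a barrier of 34.4 kcal/mol in enthalpy above the reactant at its lowest located minimum at ωB97M-V/def2-TZVP//B3LYP-D3(BJ)/def2-SVP in the gas phase. The following stop is a barrier of 32.5 kcal/mol in free energy (harmonic, 1 atm) above the reactant at its lowest located minimum at ωB97M-V/def2-TZVP//B3LYP-D3(BJ)/def2-SVP in the gas phase. Treat the low modes apart and you get a barrier of 32.7 kcal/mol in free energy (low modes after Grimme, 1 atm) above the reactant at its lowest located minimum at ωB97M-V/def2-TZVP//B3LYP-D3(BJ)/def2-SVP in the gas phase.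

What is a standard state? For a free energy of dissolved species, it is the fixed reference concentration at which that free energy is quoted, conventionally a molar one. On that footing you read a barrier of 32.5 kcal/mol in free energy (harmonic, 1 M) above the reactant at its lowest located minimum at ωB97M-V/def2-TZVP//B3LYP-D3(BJ)/def2-SVP in the gas phase. With the low modes treated apart, you read a barrier of 32.7 kcal/mol in free energy (low modes after Grimme, 1 M) above the reactant at its lowest located minimum at ωB97M-V/def2-TZVP//B3LYP-D3(BJ)/def2-SVP in the gas phase.

And if you keep the geometries and change the method? Level after level on the same structures (the saddle point and the minima on both sides, from B3LYP-D3(BJ)/def2-SVP), the barrier in electronic energy above the reactant at its lowest located minimum in the gas phase reads 38.9 kcal/mol at B3LYP-D3(BJ)/def2-SVP, 45.4 kcal/mol at ωB97X-D/def2-SVP, 40.4 kcal/mol at ωB97X-D/def2-TZVP and 37.0 kcal/mol at ωB97M-V/def2-TZVP. Take the first comparison: from B3LYP-D3(BJ)/def2-SVP to ωB97X-D/def2-SVP//B3LYP-D3(BJ)/def2-SVP the barrier, counted from the reactant at its lowest located minimum, rises by 6.5 kcal/mol; both barriers are in electronic energy in the gas phase. Take the second: from B3LYP-D3(BJ)/def2-SVP to ωB97X-D/def2-TZVP//B3LYP-D3(BJ)/def2-SVP the barrier, counted from the reactant at its lowest located minimum, rises by 1.5 kcal/mol; both barriers are in electronic energy in the gas phase.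

Does a surrounding medium matter? Four continuum models remain. For the first, the barrier, counted from the reactant at its lowest located minimum, rises by 4.1 kcal/mol on the way from the gas phase into a conductor-like polarizable continuum model of toluene, at B3LYP-D3(BJ)/def2-SVP, in electronic energy. For the second, the barrier, counted from the reactant at its lowest located minimum, rises by 5.6 kcal/mol on the way from the gas phase into the SMD (solvation model based on density) continuum model of toluene, at B3LYP-D3(BJ)/def2-SVP, in electronic energy. For the third, the barrier, counted from the reactant at its lowest located minimum, rises by 7.8 kcal/mol on the way from the gas phase into a conductor-like polarizable continuum model of acetonitrile, at B3LYP-D3(BJ)/def2-SVP, in electronic energy. For the fourth, the barrier, counted from the reactant at its lowest located minimum, rises by 9.8 kcal/mol on the way from the gas phase into the SMD (solvation model based on density) continuum model of acetonitrile, at B3LYP-D3(BJ)/def2-SVP, in electronic energy.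

Where does the step lead? The path ends at a reaction energy that comes to 32.1 kcal/mol in electronic energy between the minima at the two ends of the path at B3LYP-D3(BJ)/def2-SVP in the gas phase. The calculation also shows a reaction energy that comes to 23.8 kcal/mol in electronic energy between the minima at the two ends of the path at ωB97M-V/def2-TZVP//B3LYP-D3(BJ)/def2-SVP in the gas phase. The last entry is a reaction energy that comes to 25.8 kcal/mol in electronic energy between the separate, relaxed molecules of the two sides at ωB97M-V/def2-TZVP//B3LYP-D3(BJ)/def2-SVP in the gas phase. The blind forecast of 6.0 kcal/mol for the reaction energy in electronic energy between the separate, relaxed molecules of the two sides at ωB97M-V/def2-TZVP//B3LYP-D3(BJ)/def2-SVP in the gas phase lies 19.8 kcal/mol under the calculated value.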